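Bonds first: in `CC/[CH:3]=[N+:4](/C)[CH2-:6].C/[CH:5]=[CH:7]\CC#N>>CC[C@@H:3]1[N:4](C)[CH2:6][C@H:5](C)[C@@H:7]1CC#N`, C3-C7 and C6-C5 form. The step drawn here, read from left to right, is a 1,3-dipolar cycloaddition of an azomethine ylide to an alkene. Partner A is `[CH2-:6]/[N+:4](C)=[CH:3]\CC`, which bears C3, N4 and C6, and partner B is `C/[CH:5]=[CH:7]\CC#N`, which bears C5 and C7.

C3 and C6 are the two ends of partner A, with N4 between them, and C5 and C7 are the two carbons of the double bond in partner B. C3-N4 drops to a single bond, and C7-C5 drops to a single bond. The ring of the product holds five atoms: C3, N4, C6, C5 and C7. As drawn, N4 carries a plus sign and C6 a minus sign. Around the reacting atoms, C3 bears an ethyl group, N4 a methyl group, C5 a methyl group and C7 a cyanomethyl group, while C6 is a methylene end.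

The drawing leaves several questions open. How far have the two new bonds come at the transition state, and where on the path does that structure lie? Which partner gives up electrons? What does it cost to bend each partner into shape, how high is the barrier, and where does the step end?

The transition state in the calculation is exo, and its reacting atoms form a ring of five atoms. Of the two new bonds, C6-C5 at the transition state, 2.45 Å, is shorter than C3-C7, 2.52 Å. For comparison, the ring at the end of the path has a C3-C7 distance of 1.56 Å at the product end of the path and a C6-C5 distance of 1.56 Å.

By bond order is meant the Wiberg bond order in the IAO basis, by charge the IAO charge, at B3LYP-D3(BJ)/def2-SVP. On that scale the saddle point has a C3-C7 bond order of 0.24 at the transition state and a C6-C5 bond order of 0.27. C3-C7 has covered 23% of the way to its product bond order, and C6-C5 has covered 25% of the way to its product bond order. At the transition state, C6-C5 and C3-C7 are about equally far along. Inside the partners, the same structure has a C3-N4 bond order of 1.32 at the transition state, a C7-C5 bond order of 1.62 and a C6-N4 bond order of 1.31. Where does this place the saddle point on the path? This is an early transition state, and the path has a single stage.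

Which way does electron density move between the partners? Partner A has given up 0.16 e of charge at the transition state, and partner B has taken up 0.16 e of charge at the transition state.

For the energies, the setting, unless another is named: free energy (harmonic, 1 M), M06-2X/def2-TZVP//B3LYP-D3(BJ)/def2-SVP, the gas phase, with a barrier measured from the separated molecules. What does the bending of each partner cost? The electronic distortion energy of partner A at B3LYP-D3(BJ)/def2-SVP in the gas phase, 8.2 kcal/mol, is larger than that of partner B, 6.3 kcal/mol. Against this cost stands an electronic interaction energy of -18.3 kcal/mol between the two distorted partners at the transition state at B3LYP-D3(BJ)/def2-SVP in the gas phase.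

How high is the climb to the saddle point? The calculation gives a barrier of 14.2 kcal/mol at M06-2X/def2-TZVP//B3LYP-D3(BJ)/def2-SVP in the gas phase, in free energy (harmonic, 1 M), above the separated molecules.

Where does the step end? The ring product comes with a -47.1 kcal/mol reaction energy at M06-2X/def2-TZVP//B3LYP-D3(BJ)/def2-SVP in the gas phase, in free energy (harmonic, 1 M), between the separate, relaxed molecules of the two sides.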